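Let us draw what we have on the board. On one side stands `CO[B:6](OC)[CH2:8][CH:3]=[CH2:7]`: boron B6 carries two methoxy groups and the allyl chain, attached through C8, and the chain runs on to C3 and the terminal carbon C7, with the double bond between C3 and C7. On the other side stands `[CH2:4]=[O:1]`, formaldehyde, where the carbon C4 carries only hydrogens beside its oxygen O1. The allyl chain bears no substituent, and neither does the aldehyde.

Now we write the whole change: `CO[B:6](OC)[CH2:8][CH:3]=[CH2:7].[CH2:4]=[O:1]>>CO[B:6](OC)[O:1][CH2:4][CH2:7][CH:3]=[CH2:8]`. We connect the ends. C7-C4 forms and B6-O1 forms, while C8-B6 breaks. C3-C8 rises to a double bond, C7-C3 drops to a single bond, and O1-C4 drops to a single bond. If we walk along B6, C8, C3, C7, C4 and O1 and back to boron, we have a ring of six atoms at the transition state. Both paths make and break exactly these bonds. What separates them is a name: the ring at one transition state is a chair, and at the other it is a boat. The fork lies in that shape, and we have two saddle points to compare from one pair of starting molecules.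

What would one expect from the structures alone? The forecaster reasoned that a boat would push the ends of the ring toward each other and bring eclipsed contacts. It argued that a compact trigonal boron and an unsubstituted aldehyde should soften the penalty of the boat. The forecaster thought that the eclipsing would cost energy all the same. The forecaster expected that the chair transition state would lie below the boat. The forecaster guessed a definite figure for the gap between them as well.

Barriers are counted from the separated molecules; unless something else is named they are given in electronic energy, in the gas phase, at ωB97M-V/def2-TZVP//B3LYP-D3(BJ)/def2-SVP. Setting the two ring shapes side by side, the blind forecast that the chair path would have the lower barrier holds: the barrier in electronic energy above the separated molecules at ωB97M-V/def2-TZVP//B3LYP-D3(BJ)/def2-SVP in the gas phase on the boat path, 9.6 kcal/mol, is higher than that on the chair path, 2.1 kcal/mol. The blind forecast of 4.0 kcal/mol for the gap by which the chair path would lie below the other, both barriers taken in electronic energy above the separated molecules at ωB97M-V/def2-TZVP//B3LYP-D3(BJ)/def2-SVP in the gas phase, came out 3.5 kcal/mol too small.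

We write the two barriers next to each other on the board and mark the difference. The chair path is favoured over the boat path, of the paths computed, and the barrier in electronic energy above the separated molecules at ωB97M-V/def2-TZVP//B3LYP-D3(BJ)/def2-SVP in the gas phase of the boat path lies 7.5 kcal/mol above that of the chair path. Both paths end in `C=CCCOB(OC)OC`, and the reaction energy in electronic energy between the separate, relaxed molecules of the two sides at ωB97M-V/def2-TZVP//B3LYP-D3(BJ)/def2-SVP in the gas phase on the chair path, -49.2 kcal/mol, and that on the boat path, -49.2 kcal/mol, are about the same. A second column on the board holds the energies from the geometry optimisation: the barrier in electronic energy above the separated molecules at B3LYP-D3(BJ)/def2-SVP in the gas phase on the chair path, -2.3 kcal/mol, is lower than that on the boat path, 4.1 kcal/mol.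

Now we leave the energies and look at the bonds themselves. To follow them we need a yardstick: bond orders are Wiberg bond orders in the IAO basis, at B3LYP-D3(BJ)/def2-SVP. We take one path at a time and read off the three bonds that form or break.

Along the chair path, C7-C4 has covered 22% of the way to its product bond order at the chair transition state, B6-O1 has covered 47% of the way to its product bond order, and C8-B6 has covered 19% of the way to its product bond order. Reading those three against one another, at the chair transition state, B6-O1 is further along than C7-C4, and at the chair transition state, C8-B6 is less advanced than B6-O1. On the boat path we repeat the reading: C7-C4 has covered 28% of the way to its product bond order at the boat transition state, B6-O1 has covered 57% of the way to its product bond order, and C8-B6 has covered 26% of the way to its product bond order. Within the boat, B6-O1 is further along than C7-C4 at the boat transition state, and at the boat transition state, C8-B6 is less advanced than B6-O1.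

Where do the two saddle points stand along the path? The transition state is early in both paths. For the three bonds as a group, the mean share of their change in bond order that the three forming and breaking bonds have made at the boat transition state, 37%, is larger than that at the chair transition state, 29%. How evenly do they change? The synchronicity at the chair transition state, 0.70, and that at the boat transition state, 0.73, are about the same.

We finish bond by bond. Taking the new carbon-carbon bond alone, the share of its change in bond order that C7-C4 has made at the chair transition state, 22%, is smaller than that at the boat transition state, 28%. For the bond leaving boron, the share of its change in bond order that C8-B6 has made at the boat transition state, 26%, is larger than that at the chair transition state, 19%. For the bond from boron to oxygen, the share of its change in bond order that B6-O1 has made at the chair transition state, 47%, is smaller than that at the boat transition state, 57%.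

Does the barrier go along with the share of its change that B6-O1 has made at the transition state?

In this pair the lower barrier in electronic energy above the separated molecules at ωB97M-V/def2-TZVP//B3LYP-D3(BJ)/def2-SVP in the gas phase goes with the smaller share of its change in bond order that B6-O1 has made at the transition state.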